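`[CH:7]#[N+:8][O-:9].C/[CH:6]=[N:2]/C>>C[C@@H:6]1[O:9][N:8]=[CH:7][N:2]1C`

`C[C:7]#[N+:8][O-:9].C/[CH:6]=[N:2]/C>>C[C:7]1=[N:8][O:9][C@@H:6](C)[N:2]1C`

One class holds both reactions shown: taken from left to right as drawn, either one is a 1,3-dipolar cycloaddition of a nitrile oxide to an imine.

One group separates the two reactions: C7 carries a hydrogen in the hydrogen member and a methyl in the methyl member. On the left-hand side of each stand two molecules. One is the nitrile oxide, a chain of C7, N8 and O9 with C7 triple-bonded to N8, a positive formal charge on N8 and a negative one on O9. The other is the imine, with a double bond N2-C6 and a methyl on each of N2 and C6. On the right-hand side of each stands one molecule, with a five-membered ring running O9, N8, C7, N2, C6. The new bonds are C7-N2 and O9-C6. No bond is gone altogether: C7-N8, triple on the left, is double on the right, and N2-C6 drops to a single bond. The formal charges on N8 and O9 are gone. The changed group sits on C7, an atom whose bonds change, on both sides.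

The same structures, those optimised at B3LYP-D3(BJ)/def2-SVP, are used at both levels; reaction energies are ranked with their signs, the more negative being the lower, and not ranked at 1.0 kcal/mol or less apart; gas phase and electronic energy are common to the four reaction energies; either member's reaction energy is a difference between the separate, relaxed molecules of the two sides: right-hand side less left-hand side. The hydrogen member has a reaction energy of -35.7 kcal/mol at B3LYP/def2-SVP, the methyl member one of -34.6 kcal/mol, so that the hydrogen member lies 1.1 kcal/mol lower. At B3LYP-D3(BJ)/def2-SVP the reaction energy of the hydrogen member is -40.4 kcal/mol and that of the methyl member -40.7 kcal/mol: too close to call, the difference being 0.3 kcal/mol. The difference, the methyl member's reaction energy less the hydrogen member's, is what a formal exchange would cost or give: the methyl member's reaction forwards together with the hydrogen member's backwards. The step from B3LYP/def2-SVP to B3LYP-D3(BJ)/def2-SVP changes the reaction energy of the hydrogen member by -4.7 kcal/mol and that of the methyl member by -6.1 kcal/mol: the difference goes from +1.1 kcal/mol to -0.3 kcal/mol, a change of 1.4 kcal/mol. In this class, where 79 pairs of 66 reactions are counted, this change of level shifts a reaction energy by 7.4 kcal/mol and the difference within a pair by 1.4 kcal/mol, median sizes; in eight pairs out of ten the difference changes by at most 2.0 kcal/mol; 57 pairs can be ranked at B3LYP/def2-SVP, and at B3LYP-D3(BJ)/def2-SVP the ranking is unchanged in 53, reversed in none and lost, as too close, in 4; this pair was itself counted. Given a further pair from this class, the difference at B3LYP/def2-SVP serves as the estimate at B3LYP-D3(BJ)/def2-SVP, to within 2.0 kcal/mol eight times out of ten; the lower member stays the lower in 53 of 57 pairs that can be ranked; the 1.4 kcal/mol of a difference compares with 7.4 kcal/mol for a reaction energy on its own: at least double; the 2.0 kcal/mol reflects how the differences scatter, not how accurate either level is. Held against that rule, this pair's difference changes by 1.4 kcal/mol, within the rule's 2.0 kcal/mol; and a ranking is possible at B3LYP/def2-SVP (the hydrogen member lower) but not at B3LYP-D3(BJ)/def2-SVP.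

How often such an estimate holds was counted on some computed cases of the class; for further cases it may hold less often.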